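`Cc1c(C[N@@H+:1]([C@H]2CC[C@@H](F)C2)[C@@:10](Oc2ccccc2)(OC(C)(C)C)[O-:5])nn(C)c1-c1ccc(F)c(F)c1.c1c[nH:8][c:3](=[O:7])cc1`

Question: what barrier does this step have, and how long are H1-O7 and N8-H8 at its transition state?

The forecaster saw the structures and the bonds that change, and it saw no number of the calculation. The step as drawn is `Cc1c(C[N@@H+:1]([C@H]2CC[C@@H](F)C2)[C@@:10](Oc2ccccc2)(OC(C)(C)C)[O-:5])nn(C)c1-c1ccc(F)c(F)c1.c1c[nH:8][c:3](=[O:7])cc1>>[OH:5][C@:10](OC(C)(C)C)([N:1](Cc1c(C)c(n(n1)C)-c1ccc(c(F)c1)F)[C@H]1CC[C@@H](F)C1)Oc1ccccc1.[OH:7][c:3]1cccc[n:8]1`. What happens here is a proton relay by way of 2-pyridone which converts a zwitterionic tetrahedral adduct into the neutral one.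

The drawing can be read atom by atom. In the substrate, C10 carries O5, a phenoxy group, a tert-butoxy group and N1. N1 carries H1 and a formal positive charge, together with a fluorinated five-membered ring and a methylene link to the substituted heteroaromatic ring, and O5 carries a formal negative charge. The pyridone is a six-membered ring. In it, N8 carries H8 and C3 is double-bonded to O7. Two bonds form, O5-H8 and H1-O7, and two break, N1-H1 and N8-H8. O7-C3 becomes single in the drawn product. In the products N1 and O5 are neutral, O5 carries the former H8, O7 carries the former H1, and N8 carries no hydrogen.

The forecaster reasoned that separated charges on nearby atoms would be very costly in the gas phase. It assumed that the reactant would hold the partners primed for both transfers. The forecaster expected the alkoxide O5 to be a very strong base held close to N8-H8. It expected the ammonium to be a strong acid towards O7, whose basicity should rise as N8 gives up H8. The forecaster argued that the two transfers would reinforce each other through the ring. The forecaster inferred its figure for the barrier from these pulls. For the lengths, the forecaster reasoned that H8 would have moved furthest because the alkoxide would pull hardest. It expected N8-H8 to be clearly stretched. It reasoned that anion character developing on the pyridone would draw H1 towards O7.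

OrbMol v2 (a neural network potential) gave the energies and coordinates. This answer uses barriers count from the reactant-side minimum, as gas-phase free energy (1 atm, 298 K, low modes after Grimme); at the start of the path the molecules lie together as one complex.

The energy comes first. This step has a barrier that comes to 3.1 kcal/mol. The blind forecast of 4.0 kcal/mol for the barrier lay 0.9 kcal/mol too high. The barrier counts from one conformer and arrangement of the partners, and a lower one is not ruled out.

Now the bonds around the two protons. The reactant has N1-H1 of length 1.05 Å at the reactant end and N8-H8 measuring 1.05 Å at the path's start. The product has O5-H8 of length 1.00 Å at the path's end and H1-O7 measuring 1.00 Å at the path's end. For the saddle point, the bond orders are Wiberg values, by GFN2-xTB. Around H8 on the oxygen side, the computed structure shows O5-H8 at 1.14 Å at the saddle point and a bond order of 0.52 for O5-H8. Around H1 on the nitrogen side, the same structure has N1-H1 of length 1.11 Å at the transition state and a bond order of 0.66 for N1-H1. The two carbon-oxygen bonds appear as a bond order of 1.12 for C10-O5 and a bond order of 1.38 for O7-C3.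

The pyridone oxygen comes next: the calculation gives a bond order of 0.22 for H1-O7, with H1-O7 of length 1.45 Å at the transition state. The forecast of 1.35 Å for H1-O7 was 0.10 Å too short.

On the ring nitrogen, the computed structure has a bond order of 0.34 for N8-H8, with N8-H8 of length 1.37 Å at the saddle point. The guess of 1.40 Å for N8-H8 proved 0.03 Å too long. The potential was fitted to ωB97M-V in def2-TZVPD. To agree with DFT on like steps, the energy of the saddle point was lowered by three tenths of a kcal/mol.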